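On seeing `C/[CH:7]=[C:8](/C)[C:1](=O)[CH2:6]O` and `C[C:8](=[C:1]=O)[C@H:7](C)[CH2:6]O` side by side, the forecaster thought of a shift of a saturated carbon across three atoms. The structures themselves show what has to happen. The hydroxymethyl carbon C6 is bonded to the carbonyl carbon C1 in the reactant and to C7 in the product. C6-C1 breaks and C6-C7 forms. No bond to hydrogen is touched. C6, C1, C8 and C7 are the reacting atoms, and they form a ring of four atoms at the transition state.

The forecaster reasoned that a saturated carbon migrating in a single act across such a framework would be disfavoured on orbital grounds. It reasoned that the other route, cleavage into an acyl radical and a hydroxymethyl radical followed by recombination, would also be very costly. The barrier was therefore expected to lie above the range of ordinary pericyclic steps. The forecaster judged that the methyl groups on the alkene carbons and the hydroxyl group on the migrating carbon would give only mild help to any radical or polarised character. It expected the climb to stay large in spite of them.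

On the geometry, the forecaster argued that the step trades one single bond between carbons for another. The migrating carbon should then hang roughly midway between its old and its new partner, with both partial bonds stretched. The forecaster thought that the conjugated reactant would be the more comfortable arrangement and that the cumulated product would lie above it. From this the forecaster inferred that the breaking bond should be stretched slightly beyond the forming one. The transition state as a whole was expected to be central.

The optimised saddle point can now be read bond by bond, beginning with the new bond. The calculation places a C6-C7 distance of 2.34 Å at the transition state, to be set beside a C6-C7 distance of 1.53 Å at the product end of the path. For this contact, the blind forecast of 2.15 Å for C6-C7 at the transition state is 0.19 Å shorter than the calculated value. The bond that C6 gives up starts from a C6-C1 distance of 1.53 Å at the reactant end of the path, and the saddle point has a C6-C1 distance of 2.10 Å at the transition state. The forecast of 2.25 Å for C6-C1 is 0.15 Å longer than the calculated value and counts as a hit. Set against each other, C6-C7 at the transition state, 2.34 Å, is longer than C6-C1, 2.10 Å. The forecast that the breaking bond would be stretched slightly beyond the forming one therefore does not hold.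

Lengths alone leave open how much bonding is left in each contact. For that question, charges are IAO charges and bond orders are Wiberg bond orders in the IAO basis, at B3LYP-D3(BJ)/def2-SVP. The computed structure shows C6-C7 with a bond order of 0.31 at the transition state and C6-C1 with a bond order of 0.43. The two bonds of the carbon backbone that only change their order appear as C1-C8 with a bond order of 1.47 and C8-C7 with a bond order of 1.22. Expressed as progress, C6-C7 has made 31% of its change in bond order, and C6-C1 has made 56% of its change in bond order. Over both bonds, the two forming and breaking bonds have made 44% of their change in bond order on average. As to where the saddle point sits along the path, the blind forecast that the transition state would be central holds: the transition state is central. In addition, the path runs in one stage.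

The charges tell how the migrating carbon fares on the way. C6 carries a charge of -0.06 e on C6 at the reactant end of the path and a charge of -0.13 e on C6 at the transition state. Its new partner C7 has a charge of -0.09 e on C7 at the reactant end of the path and a charge of 0.01 e on C7 at the transition state.

What remains is the energy. Here energies are given in electronic energy at ωB97M-V/def2-TZVP//B3LYP-D3(BJ)/def2-SVP in the gas phase, unless something else is named, and a barrier is counted from the minimum at the reactant end of the path. Between the two ends the calculation finds a reaction energy of 6.6 kcal/mol in electronic energy between the minima at the two ends of the path at ωB97M-V/def2-TZVP//B3LYP-D3(BJ)/def2-SVP in the gas phase. The climb to the four-membered arrangement comes out as a barrier of 87.8 kcal/mol in electronic energy above the minimum at the reactant end of the path at ωB97M-V/def2-TZVP//B3LYP-D3(BJ)/def2-SVP in the gas phase. On this height, the blind forecast of 60.0 kcal/mol for the barrier in electronic energy above the minimum at the reactant end of the path at ωB97M-V/def2-TZVP//B3LYP-D3(BJ)/def2-SVP in the gas phase lies 27.8 kcal/mol under the calculated value.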